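What happens to the atoms in this reaction, and how far does its barrier depend on the kind of calculation behind it?

Look at the groups around the reacting atoms in the reaction as drawn, `c1cc(/[CH:4]=[CH:8]\[CH2:1][SiH3:5])co1>>c1cc([C@@H:4]([SiH3:5])[CH:8]=[CH2:1])co1`. The step drawn here, read from left to right, is a 1,3-silyl shift of an allylsilane. The reactant, `[SiH3:5][CH2:1]/[CH:8]=[CH:4]\c1ccoc1`, carries a silyl group: silicon, Si5, bears three hydrogens and is bonded to C1. C1 is a methylene carbon, with two hydrogens besides its bonds to Si5 and C8. C8 bears one hydrogen and is joined by a double bond to C4. C4 bears one hydrogen and the furan ring, attached through a ring carbon that has no bond to the ring oxygen. On the double bond, the furan ring and C1 are drawn cis to one another. The furan is a five-membered ring of four carbons and one oxygen, and its bonds stay as drawn on both sides of the arrow.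

Four bonds change, all among Si5, C1, C8 and C4. Si5-C1 breaks. Si5-C4 forms, so silicon passes from one end of the three-carbon chain to the other. C1-C8 rises to a double bond, and C8-C4 drops to a single bond. Every hydrogen stays on the atom that bears it in the reactant. The product, `[CH2:1]=[CH:8][C@H:4]([SiH3:5])c1ccoc1`, has its new double bond ending in the methylene carbon C1, and C4 now bears silicon, the furan ring, C8 and one hydrogen, as a stereocentre drawn with one configuration.

On geometries from B3LYP-D3(BJ)/def2-SVP throughout: electronic energies in the gas phase, with barriers from the reactant at its lowest located minimum. Between B3LYP-D3(BJ)/def2-SVP and B3LYP-D3(BJ)/def2-TZVP this step's barrier moves by -1.8 kcal/mol: from 49.2 kcal/mol to 47.4 kcal/mol. In its class, 138 steps computed alike, the same change comes to -1.3 kcal/mol in the median and to between -1.6 kcal/mol and -0.9 kcal/mol in eight of ten: this step lies under the lower end of that span. For a next step of this class computed alike: add the class's median to the barrier at B3LYP-D3(BJ)/def2-SVP and allow for 0.4 kcal/mol: in eight of ten or more of these steps the sum lay that near the barrier at B3LYP-D3(BJ)/def2-TZVP. This step's own sum, 47.9 kcal/mol, misses its barrier at B3LYP-D3(BJ)/def2-TZVP by 0.5 kcal/mol: more than the allowance; without the median added the miss is 1.8 kcal/mol; this step is one of the 138 steps counted.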